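Let us write the step on the board: `C[C:7](C)=[CH:6]N.[H]/N=[C:4](\C)[NH2:3]>>[H]/N=[C:4](\C)[C@@H:6](N)[C:7](C)(C)[NH2:3]`. On the left, C7 carries two methyl groups and is joined by a double bond to C6, and C6 carries an amino group and one hydrogen. In the other molecule, C4 carries a methyl group, an imine nitrogen with its hydrogen, and the amino nitrogen N3. Now we compare the two sides. C4-C6 forms, N3-C7 forms, C4-N3 breaks, and C7-C6 drops to a single bond. So each end of the drawn double bond gains one new partner: C6 gets C4 and C7 gets N3. C4 keeps its methyl group and its imine nitrogen, and C6 keeps its amino group. At the saddle point the reacting atoms form a ring of four atoms.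

The saddle point and the minima on both sides were optimised at B3LYP-D3(BJ)/def2-SVP, and every other level we take here is a single point on those geometries. How high does this saddle point stand above the two separated molecules? And how far does that number differ from one level to the next? For the energies, the level is B3LYP-D3(BJ)/def2-SVP in the gas phase and the energies are given in electronic energy, unless something else is named; a barrier is counted from the separated molecules. The calculation gives this step a barrier of 53.0 kcal/mol in electronic energy above the separated molecules at B3LYP-D3(BJ)/def2-SVP in the gas phase.

Next on the board is B3LYP/def2-SVP, a single point on the same geometries. We write down a barrier of 61.5 kcal/mol in electronic energy above the separated molecules at B3LYP/def2-SVP//B3LYP-D3(BJ)/def2-SVP in the gas phase. Going from B3LYP-D3(BJ)/def2-SVP to B3LYP/def2-SVP//B3LYP-D3(BJ)/def2-SVP, in electronic energy in the gas phase, raises the barrier, counted from the separated molecules, by 8.5 kcal/mol.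

The remaining single point is M06-2X/def2-TZVP, with another functional and another basis set. Here the step has a barrier of 59.0 kcal/mol in electronic energy above the separated molecules at M06-2X/def2-TZVP//B3LYP-D3(BJ)/def2-SVP in the gas phase. Going from B3LYP-D3(BJ)/def2-SVP to M06-2X/def2-TZVP//B3LYP-D3(BJ)/def2-SVP, in electronic energy in the gas phase, raises the barrier, counted from the separated molecules, by 6.0 kcal/mol.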